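`C[c:4]1[n:6][n:2][cH:5][n:3][n:8]1.CC(=O)[C:9](C)=[CH2:7]>>CC(=O)[C@:9]1(C)[C@@:4]2(C)[N:6]=[N:2][C@H:5]([N:3]=[N:8]2)[CH2:7]1`

`C[c:4]1[n:6][n:2][cH:5][n:3][n:8]1.C[C:9](C)=[CH2:7]>>C[C@:4]12[N:6]=[N:2][C@H:5]([N:3]=[N:8]1)[CH2:7][C:9]2(C)C`

One class holds both reactions shown: taken from left to right as drawn, either one is a Diels-Alder reaction of an azine with an alkene or allene.

Same in both the acetyl member and the methyl member: the left-hand side is two molecules, one methyltetrazine with the ring C4, N6, N2, C5, N3, N8 (methyl on C4, hydrogen on C5) and one alkene with the double bond C9-C7, where C7 is a methylene end and C9 carries one methyl. The right-hand side is one bicyclic molecule with C4 and C5 as bridgeheads, linked by three two-atom bridges: N6-N2, N8-N3 and C9-C7. Two bonds form, the same pair in both: C4-C9 and C5-C7. What is gone is the double bond C9-C7, which drops to a single bond. In the former ring, C4-N6, C4-N8, N2-C5 and N3-C5 are drawn single on the right-hand side, while N6-N2 and N8-N3 are drawn double. The one changed group sits on C9: an acetyl group in the acetyl member, a methyl group in the methyl member, bonded to C9 on each side. C9 is itself an atom whose bonds change, and on the right-hand side it is a ring carbon next to C4 and C7. In the acetyl member the carbonyl carbon is the atom bonded to C9, and the carbonyl oxygen stands two bonds from C9.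

The level B3LYP-D3(BJ)/def2-SVP and electronic energy are common to the four reaction energies; both reaction energies are defined alike: the difference between the separate, relaxed molecules of the two sides, with the left-hand side subtracted; lower means further towards the negative; at 1.0 kcal/mol or less apart, two reaction energies are too close to call; the same structures, those optimised in the gas phase, are used in both media.

The acetyl member's reaction energy in the gas phase amounts to -16.5 kcal/mol, the methyl member's to -19.8 kcal/mol: a difference of 3.3 kcal/mol, and the methyl member lies lower.

Taken in a conductor-like polarizable continuum model of acetonitrile, the reaction energy is -14.7 kcal/mol in the acetyl member's case and -19.3 kcal/mol in the methyl member's; the difference comes to 4.6 kcal/mol, and the lower value belongs to the methyl member.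

Subtracting the acetyl member's reaction energy from the methyl member's gives the energy of a formal exchange: the methyl member's reaction forwards, the acetyl member's backwards.

The acetyl member's reaction energy shifts by +1.8 kcal/mol between the gas phase and the conductor-like model of acetonitrile; the methyl member's shifts by +0.5 kcal/mol; with its sign, the difference is -3.3 kcal/mol before and -4.6 kcal/mol after the change, 1.3 kcal/mol apart.

Within the class (319 counted pairs from 277 reactions), the median shift of a reaction energy is 1.5 kcal/mol in size, the median change of a difference 0.7 kcal/mol; eight in ten differences change by 1.3 kcal/mol or less; for the 233 pairs that can be ranked in the gas phase, the ranking in the conductor-like model of acetonitrile is the same in 207, reversed in none and too close to call in 26; the pairs counted for the class include this pair.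

Looking ahead to the next pair of this class, carry the difference in the gas phase over unchanged; eight times out of ten the difference in the conductor-like model of acetonitrile lies within 1.3 kcal/mol of that; of the 233 ranked pairs the ranking survives in 207; for a single reaction energy the median shift is 1.5 kcal/mol: at least twice a difference's 0.7 kcal/mol; what is measured is the change of medium, not the error of the continuum model.

This pair's own difference changes by 1.3 kcal/mol between the two settings, within the rule's 1.3 kcal/mol; in the gas phase as in the conductor-like model of acetonitrile, the lower reaction energy belongs to the methyl member.

How often such an estimate holds was counted on some computed cases of the class; for further cases it may hold less often.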